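In `C[C:9](C)=[N+:5](C(F)F)[B-:1](F)(F)[CH2:6][CH:8]=[CH2:2]>>C[C:9](C)([CH2:2][CH:8]=[CH2:6])[N:5](C(F)F)[B:1](F)F` we have one bond to make, C2-C9, and one bond to break, C6-B1. The step drawn here, read from left to right, is a transfer of the allyl group from boron to the imine carbon within the adduct of an allylborane with an imine, over a ring of six, giving an aminoborane. Let us read the left side of the board. B1 carries two fluorines and the allyl chain through C6, N5 carries the difluoromethyl group, and C9 carries two methyl groups; N5 has the positive formal charge and B1 the negative one. On the right side of the board, C8-C6 rises to a double bond, C2-C8 drops to a single bond, and N5-C9 drops to a single bond.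

We locate the saddle point and the minima on both sides at B3LYP-D3(BJ)/def2-SVP in the gas phase, and every other level we bring in is a single point on those structures. At the saddle point the reacting atoms form a ring of six atoms, a chair. What does it cost to reach that saddle point, and what does the whole step give back? And how far does each number differ from one level to the next? Unless something else is named, an energy here is an electronic energy at B3LYP-D3(BJ)/def2-SVP in the gas phase and a barrier is counted from the reactant at its lowest located minimum. For this transfer the calculation gives a barrier of 5.8 kcal/mol at B3LYP-D3(BJ)/def2-SVP in the gas phase, in electronic energy, above the reactant at its lowest located minimum. Beside it stands a -20.5 kcal/mol reaction energy at B3LYP-D3(BJ)/def2-SVP in the gas phase, in electronic energy, between the reactant and the product, each at its lowest located minimum.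

Now we go through the other levels, taking the basis sets first and then the other functionals. Our first single point carries a barrier of 5.5 kcal/mol at B3LYP-D3(BJ)/6-31G(d)//B3LYP-D3(BJ)/def2-SVP in the gas phase, in electronic energy, above the reactant at its lowest located minimum. With it comes a -20.4 kcal/mol reaction energy at B3LYP-D3(BJ)/6-31G(d)//B3LYP-D3(BJ)/def2-SVP in the gas phase, in electronic energy, between the reactant and the product, each at its lowest located minimum. Set against B3LYP-D3(BJ)/def2-SVP, B3LYP-D3(BJ)/6-31G(d)//B3LYP-D3(BJ)/def2-SVP moves the barrier, counted from the reactant at its lowest located minimum, by 0.3 kcal/mol: the two values count as about the same; both barriers are in electronic energy in the gas phase.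

We write the next basis set on the board. Here the step has a barrier of 7.9 kcal/mol at B3LYP-D3(BJ)/def2-TZVP//B3LYP-D3(BJ)/def2-SVP in the gas phase, in electronic energy, above the reactant at its lowest located minimum. Its companion is a -20.0 kcal/mol reaction energy at B3LYP-D3(BJ)/def2-TZVP//B3LYP-D3(BJ)/def2-SVP in the gas phase, in electronic energy, between the reactant and the product, each at its lowest located minimum. Set against B3LYP-D3(BJ)/def2-SVP, B3LYP-D3(BJ)/def2-TZVP//B3LYP-D3(BJ)/def2-SVP raises the barrier, counted from the reactant at its lowest located minimum, by 2.1 kcal/mol; both barriers are in electronic energy in the gas phase.

Then we change the functional on those same structures. The third single point carries a barrier of 5.6 kcal/mol at PBE0-D3(BJ)/def2-TZVP//B3LYP-D3(BJ)/def2-SVP in the gas phase, in electronic energy, above the reactant at its lowest located minimum. For the two ends of the step we write down a -21.6 kcal/mol reaction energy at PBE0-D3(BJ)/def2-TZVP//B3LYP-D3(BJ)/def2-SVP in the gas phase, in electronic energy, between the reactant and the product, each at its lowest located minimum. Set against B3LYP-D3(BJ)/def2-SVP, PBE0-D3(BJ)/def2-TZVP//B3LYP-D3(BJ)/def2-SVP moves the barrier, counted from the reactant at its lowest located minimum, by 0.2 kcal/mol: the two values count as about the same; both barriers are in electronic energy in the gas phase.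

One level remains on our list. The calculation there has a barrier of 7.9 kcal/mol at ωB97X-D/def2-SVP//B3LYP-D3(BJ)/def2-SVP in the gas phase, in electronic energy, above the reactant at its lowest located minimum. Next to that we put a -22.9 kcal/mol reaction energy at ωB97X-D/def2-SVP//B3LYP-D3(BJ)/def2-SVP in the gas phase, in electronic energy, between the reactant and the product, each at its lowest located minimum. Set against B3LYP-D3(BJ)/def2-SVP, ωB97X-D/def2-SVP//B3LYP-D3(BJ)/def2-SVP raises the barrier, counted from the reactant at its lowest located minimum, by 2.1 kcal/mol; both barriers are in electronic energy in the gas phase.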